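What could the forecaster see, and what could it not? It saw the drawn structures, the bonds that change, the level, the medium and the question put to it; it saw no number from the calculation. The step as drawn is `C/[N:1]=[N+:4](\C)[N-:9]C(=O)CC#N.FC(F)(F)[C:7]#[CH:8]>>C[N:1]1[N:4](C)[N:9](C(=O)CC#N)[C:7](C(F)(F)F)=[CH:8]1`. The step drawn here, read from left to right, is a 1,3-dipolar cycloaddition of an azimine to an alkyne. Partner A is `C/[N:1]=[N+:4](\C)[N-:9]C(=O)CC#N`, which bears N1, N4 and N9, and partner B is `[CH:8]#[C:7]C(F)(F)F`, which bears C7 and C8.

What can be read off the drawing? In partner A, N1 carries a methyl group and a double bond to N4. N4 carries a second methyl group and the formal positive charge, and N9 carries the formal negative charge and an acyl group that ends in a cyano group. In partner B, C7 bears the trifluoromethyl group and C8 bears the terminal hydrogen. Two bonds form, N1-C8 and N9-C7, the N1-N4 double bond becomes a single bond, and the product holds a five-membered ring of N1, N4, N9, C7 and C8, with a double bond between C7 and C8. The drawing is silent on how long those new bonds are at the saddle point and on how high that point lies.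

The forecaster reasoned that the acyl group would spread the negative charge of N9 over its carbonyl. It reasoned that N1 would keep a larger share of the dipole's highest occupied orbital. The forecaster argued that the trifluoromethyl group would polarise the triple bond and make C8 the more electrophilic carbon. It expected C7 to be somewhat deactivated by that group. The forecaster concluded that N1-C8 would be the more advanced bond at the transition state and that N9-C7 would stay the longer. The forecaster reasoned that the acyl group would stabilise the dipole in its ground state and raise the price of reorganising it. It also thought that the electron-poor alkyne would keep the frontier-orbital gap modest. The forecaster inferred a barrier from these two effects. It pictured the transition state as central along the path.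

How close do the reacting ends stand at the saddle point? In the optimised structure the calculation has an N1-C8 distance of 2.10 Å at the transition state. The forecast of 2.18 Å for N1-C8 is 0.08 Å longer than the calculated value and counts as a hit. The other ring bond appears in the same structure with an N9-C7 distance of 2.22 Å. The forecast of 2.34 Å for N9-C7 is 0.12 Å longer than the calculated value and counts as a hit.

A length needs its end point for comparison, so what do these bonds measure in the product? The finished ring has an N1-C8 distance of 1.38 Å at the product end of the path and an N9-C7 distance of 1.44 Å.

How much bonding do the distances at the saddle point carry? The bond orders are of Wiberg's kind, in the IAO basis and the charges are IAO charges, at B3LYP-D3(BJ)/def2-SVP. The saddle point carries N1-C8 with a bond order of 0.35 at the transition state and N9-C7 with a bond order of 0.26. What of the bonds already present? The same structure has N1-N4 with a bond order of 1.34, C8-C7 with a bond order of 2.50 and N4-N9 with a bond order of 1.28.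

How far along does that put the two forming bonds? N1-C8 has covered 29% of the way to its product bond order, and N9-C7 has covered 26% of the way to its product bond order. On average the two forming bonds stand at 28% of their change in bond order. The blind forecast that the transition state would be central does not hold: the saddle point is early.

How many stages does the path have? The path runs in one stage. Has charge passed between the partners by the saddle point? Partner A has given up 0.07 e of charge at the transition state, and partner B has taken up 0.07 e of charge at the transition state.

Energies are the next thing to pin down, and their terms need stating: unless something else is named, an energy here is an electronic energy at B3LYP-D3(BJ)/def2-TZVP on geometries from B3LYP-D3(BJ)/def2-SVP in the gas phase, and a barrier is counted from the separated molecules. What does it cost to bring the partners into shape, and what comes back from their contact? The 8.3 kcal/mol of electronic energy to distort partner A, the 11.0 kcal/mol of electronic energy to distort partner B and the electronic interaction energy of -14.2 kcal/mol between them add up to the barrier of 5.1 kcal/mol in electronic energy above the separated molecules at B3LYP-D3(BJ)/def2-SVP in the gas phase.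

How much does the whole step release? The calculation arrives at a reaction energy in electronic energy between the separate, relaxed molecules of the two sides at B3LYP-D3(BJ)/def2-TZVP//B3LYP-D3(BJ)/def2-SVP in the gas phase that comes to -55.0 kcal/mol.

Does a surrounding continuum move the barrier? Going from the gas phase to a conductor-like polarizable continuum model of acetonitrile at B3LYP-D3(BJ)/def2-SVP, in electronic energy, raises the barrier, counted from the separated molecules, by 1.1 kcal/mol. Going from the gas phase to the SMD (solvation model based on density) continuum model of acetonitrile at B3LYP-D3(BJ)/def2-SVP, in electronic energy, moves the barrier, counted from the separated molecules, by 0.1 kcal/mol, which counts as about the same.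

How high does the saddle point stand, then? Keeping the structures of the saddle point and of the minima on both sides as B3LYP-D3(BJ)/def2-SVP gave them, the barrier in electronic energy above the separated molecules in the gas phase is 5.1 kcal/mol at B3LYP-D3(BJ)/def2-SVP, 4.7 kcal/mol at B3LYP-D3(BJ)/6-31G(d), 8.5 kcal/mol at PBE0-D3(BJ)/def2-TZVP, 13.1 kcal/mol at ωB97X-D/def2-TZVP and 10.3 kcal/mol at B3LYP-D3(BJ)/def2-TZVP. The blind forecast of 18.0 kcal/mol for the barrier in electronic energy above the separated molecules at B3LYP-D3(BJ)/def2-TZVP//B3LYP-D3(BJ)/def2-SVP in the gas phase lies 7.7 kcal/mol over the calculated value.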